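Look at what sits on the reacting atoms in `c1ccc([C:5]#[N+:2][S-:3])cc1.Cl[C:7]#[CH:4]>>Cl[c:7]1[s:3][n:2][c:5](-c2ccccc2)[cH:4]1`. A phenyl ring sits on C5, and C5 is triply bonded to N2, which bears the positive charge beside the negative S3. On the other molecule, chlorine sits on C7 and hydrogen on C4.

The step drawn here, read from left to right, is a 1,3-dipolar cycloaddition of a nitrile sulfide to an alkyne.

Which bonds must form? C5-C4 forms and S3-C7 forms. The product is a five-membered ring that carries the phenyl group and the chlorine.

What would you guess from the structures alone? The forecaster reasoned that this reactive dipole would add readily to an unsaturated partner. The phenyl group on C5 should raise the barrier a little. Bending the linear alkyne should cost something, but the small, electron-poor triple bond should keep the climb moderate. For the whole step, the forecaster reasoned that two pi bonds would be traded for two sigma bonds. It also reasoned that a high-energy dipole would become an aromatic ring, and that the step should run strongly downhill.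

How high is the climb? First the setting, unless another is named: electronic energy, ωB97M-V/def2-TZVP//B3LYP-D3(BJ)/def2-SVP, the gas phase, with a barrier measured from the separated molecules. The calculation gives a barrier of 12.3 kcal/mol above the separated molecules, in electronic energy at ωB97M-V/def2-TZVP//B3LYP-D3(BJ)/def2-SVP in the gas phase.

The blind forecast of 13.0 kcal/mol for the barrier in electronic energy above the separated molecules at ωB97M-V/def2-TZVP//B3LYP-D3(BJ)/def2-SVP in the gas phase proved 0.7 kcal/mol too high, which counts as a hit.

What changes with the kind of energy? With zero-point energy you have a barrier of 12.6 kcal/mol above the separated molecules, in electronic energy with zero-point energy at ωB97M-V/def2-TZVP//B3LYP-D3(BJ)/def2-SVP in the gas phase. Enthalpy brings a barrier of 12.3 kcal/mol above the separated molecules, in enthalpy at ωB97M-V/def2-TZVP//B3LYP-D3(BJ)/def2-SVP in the gas phase. Passing to free energy, you meet a barrier of 22.7 kcal/mol above the separated molecules, in free energy (harmonic, 1 atm) at ωB97M-V/def2-TZVP//B3LYP-D3(BJ)/def2-SVP in the gas phase. Treating the low modes separately yields a barrier of 23.4 kcal/mol above the separated molecules, in free energy (low modes after Grimme, 1 atm) at ωB97M-V/def2-TZVP//B3LYP-D3(BJ)/def2-SVP in the gas phase.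

The standard state of a free energy for dissolved molecules is the reference concentration at which every species is counted, a molar concentration in place of a pressure. On that footing you read a barrier of 20.8 kcal/mol above the separated molecules, in free energy (harmonic, 1 M) at ωB97M-V/def2-TZVP//B3LYP-D3(BJ)/def2-SVP in the gas phase. The low-mode treatment then brings a barrier of 21.5 kcal/mol above the separated molecules, in free energy (low modes after Grimme, 1 M) at ωB97M-V/def2-TZVP//B3LYP-D3(BJ)/def2-SVP in the gas phase.

Now keep the geometries and change the method. With the saddle point and the minima on both sides kept as optimised at B3LYP-D3(BJ)/def2-SVP, the barrier in electronic energy above the separated molecules in the gas phase comes to 8.6 kcal/mol at B3LYP-D3(BJ)/def2-SVP, 8.4 kcal/mol at B3LYP-D3(BJ)/6-31G(d), 13.7 kcal/mol at ωB97X-D/6-311+G(d,p), 12.4 kcal/mol at ωB97X-D/def2-SVP and 12.3 kcal/mol at ωB97M-V/def2-TZVP.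

What if only the basis set changes? Then, going from B3LYP-D3(BJ)/def2-SVP to B3LYP-D3(BJ)/6-31G(d)//B3LYP-D3(BJ)/def2-SVP, in electronic energy in the gas phase, moves the barrier, counted from the separated molecules, by 0.2 kcal/mol: the two values count as about the same.

What if the functional changes and the basis set stays? Here, going from B3LYP-D3(BJ)/def2-SVP to ωB97X-D/def2-SVP//B3LYP-D3(BJ)/def2-SVP, in electronic energy in the gas phase, raises the barrier, counted from the separated molecules, by 3.8 kcal/mol.

And if both change? In that case, going from B3LYP-D3(BJ)/def2-SVP to ωB97X-D/6-311+G(d,p)//B3LYP-D3(BJ)/def2-SVP, in electronic energy in the gas phase, raises the barrier, counted from the separated molecules, by 5.1 kcal/mol.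

Where does the step lead? The path shows a reaction energy of -79.1 kcal/mol between the minima at the two ends of the path, in electronic energy at B3LYP-D3(BJ)/def2-SVP in the gas phase. It also shows a reaction energy of -86.8 kcal/mol between the minima at the two ends of the path, in electronic energy at ωB97M-V/def2-TZVP//B3LYP-D3(BJ)/def2-SVP in the gas phase. The step delivers a reaction energy of -90.4 kcal/mol between the separate, relaxed molecules of the two sides, in electronic energy at ωB97M-V/def2-TZVP//B3LYP-D3(BJ)/def2-SVP in the gas phase.

The blind forecast of -72.0 kcal/mol for the reaction energy in electronic energy between the separate, relaxed molecules of the two sides at ωB97M-V/def2-TZVP//B3LYP-D3(BJ)/def2-SVP in the gas phase proved 18.4 kcal/mol too high.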